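`Fc1ccc([C:4]#[N+:9][O-:6])cc1.CC/[CH:8]=[CH:7]/C=O>>CC[C@@H:8]1[O:6][N:9]=[C:4](c2ccc(F)cc2)[C@H:7]1C=O`

`CC(C)[C:4]#[N+:9][O-:6].CC/[CH:8]=[CH:7]/C=O>>CC[C@H:8]1[O:6][N:9]=[C:4](C(C)C)[C@@H:7]1C=O`

Each of the two reactions drawn here, read from left to right, is a 1,3-dipolar cycloaddition of a nitrile oxide to an alkene.

The single change between the two structures is the group on C4: the 4-fluorophenyl member carries a 4-fluorophenyl ring there, and the isopropyl member carries an isopropyl group. This group stands directly on C4, a reacting atom that gains a bond in both reactions. In the 4-fluorophenyl member, the fluorine occupies the ring position opposite the carbon bonded to C4. In the isopropyl member, the carbon bonded to C4 bears two methyl groups.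

Everything else in the drawing is common to the two members. Each nitrile oxide contains the chain C4, N9, O6, with C4 triple-bonded to N9, a formal positive charge on N9 and a formal negative charge on O6. The partner in both reactions is one and the same unsaturated aldehyde of five carbons, with a trans double bond C7-C8; C7 bears the formyl group and C8 bears an ethyl group.

Two bonds form, C4-C7 and O6-C8. The drawing shows no bond lost outright: C4-N9 drops from a triple to a double bond, and C7-C8 drops to a single bond. The formyl group on C7 and the ethyl group on C8 stay as they are drawn. Each product is an isoxazoline, a five-membered ring of O6, N9, C4, C7 and C8, which keeps the varied group on C4.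

Gaps of 1.0 kcal/mol or less are left uncalled; the geometries come from B3LYP-D3(BJ)/def2-SVP for both levels; the numbers compared are electronic energies in the gas phase; both members' barriers are counted from the separated molecules.

At B3LYP-D3(BJ)/def2-SVP one finds a barrier of 5.5 kcal/mol for the 4-fluorophenyl member and of 4.5 kcal/mol for the isopropyl member: the two lie 1.0 kcal/mol apart, too close to call.

The 4-fluorophenyl member's barrier stands at 9.1 kcal/mol and the isopropyl member's at 8.0 kcal/mol at B3LYP-D3(BJ)/def2-TZVP, a gap of 1.1 kcal/mol with the isopropyl member as the lower.

Going from B3LYP-D3(BJ)/def2-SVP to B3LYP-D3(BJ)/def2-TZVP, the barrier of the 4-fluorophenyl member moves by +3.6 kcal/mol, that of the isopropyl member by +3.5 kcal/mol; the gap between the two, counted as the isopropyl member's barrier less the 4-fluorophenyl member's, changes from -1.0 kcal/mol to -1.1 kcal/mol, by 0.1 kcal/mol.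

With 781 pairs of 884 reactions of this class counted, the median size of a barrier's move is 2.8 kcal/mol, that of a gap's move 0.3 kcal/mol; 0.7 kcal/mol or less is the move of eight gaps in ten; where the gap is called at B3LYP-D3(BJ)/def2-SVP, in 445 pairs, the order holds at B3LYP-D3(BJ)/def2-TZVP in 378, turns in none and is too close to call in 67; this pair is one of those counted.

When a further pair of the class is taken up, the gap at B3LYP-D3(BJ)/def2-SVP carries over to B3LYP-D3(BJ)/def2-TZVP as it is, within 0.7 kcal/mol in eight cases of ten; the barriers themselves move at least twice as far: 2.8 kcal/mol in the median against 0.3 kcal/mol; what is counted is what the change of level does to a pair's gap, not the error of either level.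

This pair's own move of the gap, 0.1 kcal/mol, lies within the 0.7 kcal/mol that covers eight cases of ten; and an order that cannot be called at B3LYP-D3(BJ)/def2-SVP is called at B3LYP-D3(BJ)/def2-TZVP: the lower barrier is the isopropyl member's.

How often such an estimate holds was counted on some computed cases of the class; for further cases it may hold less often.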